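The two reactants are `CO[c:9]1[cH:7][cH:8]o[cH:3]1` and `[CH2:6]=[C:4](C)[N+](=O)[O-]`, and partner A is `CO[c:9]1[cH:7][cH:8]o[cH:3]1`, which bears C3, C7, C8 and C9, and partner B is `[CH2:6]=[C:4](C)[N+](=O)[O-]`, which bears C4 and C6. In partner A the ring oxygen lies between C3 and C8, the methoxy group sits on C9, and C9 is the direct neighbour of C3. C7 and C8 each carry one hydrogen. In partner B, C4 bears both the nitro group and a methyl group, whereas C6 is an unsubstituted methylene end. The product `CO[C:9]1=[CH:7][C@@H:8]2[CH2:6][C@@:4](C)([N+](=O)[O-])[C@H:3]1O2` requires two new bonds: C8-C6 forms and C3-C4 forms, so a ring of six carbon atoms closes, bridged by the oxygen. In the drawn structures C7-C9 rises to a double bond, while C6-C4 drops to a single bond, as do C8-C7 and C9-C3.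

How evenly are the two new bonds made? The forecaster reasoned that the nitro group should make C6 the electrophilic end of partner B. It reasoned that C8-C6 joins two carbons without substituents, and that C3-C4 has to be made at a carbon already carrying two groups. C8-C6 was therefore expected to be the more developed contact at the saddle point, and C3-C4 was expected to remain much longer. For the barrier, the forecaster argued that a furan should be a reluctant four-carbon partner. The forecaster thought that this pairing of termini would be the electronically poorer one, and that this would add to the cost.

In the optimised exo transition state the reacting atoms form a ring of six atoms, and C3-C4 at the transition state, 2.38 Å, is longer than C8-C6, 1.94 Å. For the contact at the methylene end, the blind forecast of 2.10 Å for C8-C6 at the transition state came out 0.16 Å too long. The forecast of 2.55 Å for C3-C4 came out 0.17 Å too long. How far each bond has come is a matter of bond orders; the bond orders are of Wiberg's kind, in the IAO basis and the charges are IAO charges, at B3LYP-D3(BJ)/def2-SVP. By this measure C8-C6 has made 56% of its change in bond order at the transition state, and C3-C4 has made 29% of its change in bond order. Regarding the relative progress of the two, the blind forecast that C8-C6 would be further along than C3-C4 at the transition state holds: C8-C6 is further along than C3-C4 at the transition state. The motion across the saddle point is described by a single imaginary frequency of 496i cm-1. Which partner gives electrons? The computed charges answer that partner A has given up 0.21 e of charge at the transition state.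

There remains the height of the climb and the end point of the step. On conventions: unless something else is named, an energy here is an electronic energy at ωB97M-V/def2-TZVP on geometries from B3LYP-D3(BJ)/def2-SVP in the gas phase, and a barrier is counted from the separated molecules. The step ends at a reaction energy in electronic energy between the separate, relaxed molecules of the two sides at ωB97M-V/def2-TZVP//B3LYP-D3(BJ)/def2-SVP in the gas phase that comes to -21.3 kcal/mol. The calculation finds a barrier in electronic energy above the separated molecules at ωB97M-V/def2-TZVP//B3LYP-D3(BJ)/def2-SVP in the gas phase that comes to 17.0 kcal/mol. On this height, the blind forecast of 19.5 kcal/mol for the barrier in electronic energy above the separated molecules at ωB97M-V/def2-TZVP//B3LYP-D3(BJ)/def2-SVP in the gas phase came out 2.5 kcal/mol too high.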